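`C=C[C:7]#[N+:4][O-:6].C[C:1]1=[CH:9]CCCC1=O`

The bonds to be made and changed run between the labelled atoms C7, N4, O6, C1 and C9 of `C=C[C:7]#[N+:4][O-:6].C[C:1]1=[CH:9]CCCC1=O>>C=C[C:7]1=[N:4][O:6][C@H:9]2CCCC(=O)[C@@:1]12C`. The step drawn here, read from left to right, is a 1,3-dipolar cycloaddition of a nitrile oxide to an alkene. Two bonds have to be made, C7-C1 and O6-C9, and no bond is broken outright. The carbon-nitrogen triple bond C7-N4 drops to a double bond, and the ring double bond C1-C9 drops to a single bond. The nitrile oxide `C=C[C:7]#[N+:4][O-:6]` is a short open chain. C7 carries a vinyl group and is triple-bonded to N4. N4 carries a formal positive charge and is joined to O6, which carries a formal negative charge. The alkene partner `C[C:1]1=[CH:9]CCCC1=O` is a six-membered ring ketone with its double bond inside the ring. C1 bears a methyl group and is joined directly to the ketone carbon. C9 bears one hydrogen and is joined to a chain of three ring methylene groups that runs round to the ketone carbon. The carbon end of the nitrile oxide, C7, goes onto the methyl-bearing C1, and its oxygen end, O6, goes onto C9. What is new in the product `C=C[C:7]1=[N:4][O:6][C@H:9]2CCCC(=O)[C@@:1]12C` is a five-membered ring of C7, N4, O6, C9 and C1, fused to the six-membered ring along C1-C9. The formal charges on N4 and O6 are gone. C1 now bears four carbon neighbours, C9 now bears O6 and keeps its hydrogen, and both are stereocentres as drawn. Both barriers are electronic energies in the gas phase, counted from the separated molecules, on geometries from B3LYP-D3(BJ)/def2-SVP. This step's barrier is 6.7 kcal/mol at B3LYP-D3(BJ)/def2-SVP and 10.3 kcal/mol at B3LYP-D3(BJ)/def2-TZVP: it moves by +3.6 kcal/mol. Among the 1,453 steps of its class computed alike the median move is +2.9 kcal/mol; between +2.1 kcal/mol and +4.0 kcal/mol lie eight of ten: this step lies inside that span. A next step of this class computed alike: its barrier at B3LYP-D3(BJ)/def2-SVP plus the class's median, give or take 1.1 kcal/mol, is what to expect at B3LYP-D3(BJ)/def2-TZVP: it held in eight of ten or more of these steps. On this step itself 6.7 kcal/mol with the median added gives 9.6 kcal/mol, 0.7 kcal/mol from the 10.3 kcal/mol at B3LYP-D3(BJ)/def2-TZVP: within that allowance.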